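Bonds to track, by label, in `CC(C)C[C:4]1([N+:6](=[O:2])[O-:7])CC[CH2:3]1>>CC(C)C[C:4]1=[CH:3]CC1.[N:6](=[O:2])[OH:7]`: H3-O7, H3-C3 and C4-N6.

The step drawn here, read from left to right, is a five-centre loss of nitrous acid from a nitroalkane.

The left side is one molecule, `CC(C)C[C:4]1([N+:6](=[O:2])[O-:7])CC[CH2:3]1`, a cyclobutane whose four ring atoms are all carbon. C4 is a quaternary ring carbon: it bears an isobutyl group and the nitro nitrogen N6, and C4-N6 breaks. As drawn, N6 has a formal plus charge, with O2 doubly bonded to it, while O7 is singly bonded to it and has the formal minus charge. C3 is the ring methylene directly bonded to C4, and H3 is one of its two hydrogens. H3 and N6 therefore sit on adjacent carbons. H3-C3 breaks, and H3-O7 is the new bond. In the same step, C3-C4 rises to a double bond. The right side holds two neutral molecules. One is `[O:2]=[N:6][OH:7]`, nitrous acid, which contains N6, O2, O7 and H3. The other is `CC(C)C[C:4]1=[CH:3]CC1`, the cyclobutene, whose ring contains the new double bond and whose C3 has one hydrogen.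

Energies, geometries and harmonic frequencies alike come from B3LYP-D3(BJ)/def2-SVP, gas phase; in this class one molecule becomes two; for both reaction energies the reactant side's energy is taken off the product side's: a difference between the separate, relaxed molecules of the two sides. For this step the calculation gives a reaction energy of 31.1 kcal/mol in electronic energy and of 26.5 kcal/mol with zero-point energy: its correction is -4.6 kcal/mol. The correction is a change in zero-point energy, the energy that every vibration keeps even at absolute zero: where one molecule splits, some of its vibrations turn into translation and rotation of the two parts, which takes from the product side's zero-point energy. Whatever the class, over 8,900 computed steps in which one molecule becomes two, the largest with 27 non-hydrogen atoms, the correction has a median of -3.7 kcal/mol, and four in five lie between -5.0 kcal/mol and -2.4 kcal/mol; so the rule by the count of molecules reads, for a step of no known class: its electronic reaction energy less 3.7 kcal/mol, with 1.3 kcal/mol as the margin. -4.4 kcal/mol is the median correction of 94 counted steps of this one class; four in five of them lie from -4.7 kcal/mol to -3.8 kcal/mol; this step's own correction lies inside that range. The class's own rule puts the reaction energy with zero-point energy of a further step of the class at its electronic reaction energy less 4.4 kcal/mol, margin 0.6 kcal/mol (how far that range reaches from its median: at least four in five of the counted steps stay within that margin); a margin here is on the correction alone, not on the reaction energy's own accuracy. For this step the count of molecules alone leads to 27.4 kcal/mol, the calculation to 26.5 kcal/mol: a gap of 0.9 kcal/mol, inside the count's margin of 1.3 kcal/mol. With the class's median instead, 31.1 kcal/mol less 4.4 kcal/mol makes 26.7 kcal/mol, 0.2 kcal/mol away from the computed 26.5 kcal/mol, inside the class's margin of 0.6 kcal/mol; on this step the class's rule is the closer of the two.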